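`FC(F)(F)[C:3](/[CH:4]=[CH:9]\[CH:7]=[CH2:2])=[CH2:6]`

Exam question: which bonds change in the step below, what barrier does it have in two kinds of calculation, and what allowance goes with a next step of its class?

A trifluoromethyl group sits on C3, next to the methylene carbon C6, in the reaction `FC(F)(F)[C:3](/[CH:4]=[CH:9]\[CH:7]=[CH2:2])=[CH2:6]>>FC(F)(F)[C:3]1=[CH:4][CH:9]=[CH:7][CH2:2][CH2:6]1`. The step drawn here, read from left to right, is a 6 pi electrocyclic ring closure.

The reactant `[CH2:2]=[CH:7]/[CH:9]=[CH:4]\[C:3](=[CH2:6])C(F)(F)F` is an open chain of six carbons, running C6, C3, C4, C9, C7, C2. Its three double bonds are C3-C6, C9-C4 and C2-C7, and they alternate with the two single bonds C4-C3 and C7-C9. The two ends of the chain, C6 and C2, are methylene carbons with two hydrogens each. C3 bears the trifluoromethyl group and no hydrogen, while C4, C9 and C7 bear one hydrogen each. The middle double bond C9-C4 is drawn cis, with C3 and C7 on the same side of it.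

One bond forms: C2-C6, between the two methylene ends. No bond breaks, and no hydrogen moves from its carbon. The three carbon-fluorine bonds stand outside the change as well. C3-C6 drops to a single bond, C9-C4 drops to a single bond, and C2-C7 drops to a single bond. C4-C3 rises to a double bond, and C7-C9 rises to a double bond.

The product `FC(F)(F)[C:3]1=[CH:4][CH:9]=[CH:7][CH2:2][CH2:6]1` is a cyclohexadiene with a new six-membered ring, in which C2 and C6 are neighbouring methylene carbons. C3 now stands in the ring as a carbon of a double bond and bears the trifluoromethyl group.

Electronic energies in the gas phase, barriers from the reactant at its lowest located minimum; both levels on geometries from B3LYP-D3(BJ)/def2-SVP. Between B3LYP-D3(BJ)/def2-SVP and ωB97M-V/def2-TZVP this step's barrier moves by +1.5 kcal/mol: from 24.0 kcal/mol to 25.5 kcal/mol. Of its class 171 steps are computed alike: for them that move has a median of +1.8 kcal/mol, and eight of ten lie between +1.0 kcal/mol and +3.1 kcal/mol: this step lies inside that span. For a next step of this class computed alike: add the class's median to the barrier at B3LYP-D3(BJ)/def2-SVP and allow for 1.3 kcal/mol: so near the sum came to the barrier at ωB97M-V/def2-TZVP in eight of ten or more of these steps. For this step too the sum came within the allowance: 25.8 kcal/mol, 0.3 kcal/mol from its barrier at ωB97M-V/def2-TZVP.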